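`COc1ccc([N+:4]([BH3-:1])=[C:8](C)C)cc1`

In the reactant, N4 carries three groups: a para-methoxyphenyl ring, the boron B1 with its three hydrogens, and a double bond to C8. Two methyl groups sit on C8. N4 is drawn with a formal positive charge and B1 with a formal negative charge. The reaction as drawn is `COc1ccc([N+:4]([BH3-:1])=[C:8](C)C)cc1>>COc1ccc([N:4]([BH2:1])[CH:8](C)C)cc1`. Comparing the two sides, the B1-H1 bond breaks, H1-C8 forms, and C8-N4 drops to a single bond. On the right-hand side, C8 carries the former H1 and both methyl groups, and neither B1 nor N4 carries a formal charge.

As drawn, from left to right, this step is a hydride shift from boron to carbon in the Lewis adduct of a borane and an imine. The step starts from the Lewis adduct of the borane and the imine, and the B-N bond stays; this calculation treats that adduct alone, in the gas phase.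

The forecaster reasoned that H1 would have to bridge two atoms separated only by N4. It reasoned that the boron-hydrogen bond would have to stretch before C8 could accept the hydride. It expected this to raise the barrier above that of a free intermolecular delivery. The forecaster thought the cationic carbon next to the hydride would assist the transfer. The forecaster thought the aryl group would spread the positive charge and leave C8 a little less electrophilic. For the reaction energy, the forecaster argued that the formal charges would vanish. It reasoned that donation from the nitrogen lone pair into boron would help repay the lost carbon-nitrogen pi bond. It expected the aryl ring to compete for that lone pair and temper the gain. The step should run downhill.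

Throughout, the level is ωB97M-V/def2-TZVP//B3LYP-D3(BJ)/def2-SVP in the gas phase and the energies are given in electronic energy, unless something else is named; a barrier is counted from the reactant at its lowest located minimum. The hydride shift faces a barrier in electronic energy above the reactant at its lowest located minimum at ωB97M-V/def2-TZVP//B3LYP-D3(BJ)/def2-SVP in the gas phase that comes to 26.1 kcal/mol. The blind forecast of 22.0 kcal/mol for the barrier in electronic energy above the reactant at its lowest located minimum at ωB97M-V/def2-TZVP//B3LYP-D3(BJ)/def2-SVP in the gas phase lies 4.1 kcal/mol under the calculated value.

The same saddle point can be quoted in several kinds of energy. The first vibrational correction brings a barrier in electronic energy with zero-point energy above the reactant at its lowest located minimum at ωB97M-V/def2-TZVP//B3LYP-D3(BJ)/def2-SVP in the gas phase that comes to 25.3 kcal/mol. Thermal terms lead on to a barrier in enthalpy above the reactant at its lowest located minimum at ωB97M-V/def2-TZVP//B3LYP-D3(BJ)/def2-SVP in the gas phase that comes to 24.8 kcal/mol. The free energy of activation is the difference in free energy between the transition state and the reactant, the quantity that enters transition-state theory. For the step at hand, the calculation yields a barrier in free energy (harmonic, 1 atm) above the reactant at its lowest located minimum at ωB97M-V/def2-TZVP//B3LYP-D3(BJ)/def2-SVP in the gas phase that comes to 26.2 kcal/mol. The standard state comes next, with a barrier in free energy (harmonic, 1 M) above the reactant at its lowest located minimum at ωB97M-V/def2-TZVP//B3LYP-D3(BJ)/def2-SVP in the gas phase that comes to 26.2 kcal/mol. The treatment of the low modes is a separate choice, and it brings a barrier in free energy (low modes after Grimme, 1 atm) above the reactant at its lowest located minimum at ωB97M-V/def2-TZVP//B3LYP-D3(BJ)/def2-SVP in the gas phase that comes to 25.9 kcal/mol. Both choices at once yield a barrier in free energy (low modes after Grimme, 1 M) above the reactant at its lowest located minimum at ωB97M-V/def2-TZVP//B3LYP-D3(BJ)/def2-SVP in the gas phase that comes to 25.9 kcal/mol.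

A barrier also depends on where the count begins. The minimum at the reactant end of the path is a starting point of its own, and the climb from there shows a barrier in electronic energy above the minimum at the reactant end of the path at ωB97M-V/def2-TZVP//B3LYP-D3(BJ)/def2-SVP in the gas phase that comes to 25.6 kcal/mol.

The step leads to the product. The path ends with a -24.8 kcal/mol reaction energy in electronic energy between the minima at the two ends of the path at ωB97M-V/def2-TZVP//B3LYP-D3(BJ)/def2-SVP in the gas phase. The geometry method returns a -24.4 kcal/mol reaction energy in electronic energy between the minima at the two ends of the path at B3LYP-D3(BJ)/def2-SVP in the gas phase. The two sides show a -24.3 kcal/mol reaction energy in electronic energy between the separate, relaxed molecules of the two sides at ωB97M-V/def2-TZVP//B3LYP-D3(BJ)/def2-SVP in the gas phase. The blind forecast of -25.0 kcal/mol for the reaction energy in electronic energy between the separate, relaxed molecules of the two sides at ωB97M-V/def2-TZVP//B3LYP-D3(BJ)/def2-SVP in the gas phase lies 0.7 kcal/mol under the calculated value and counts as a hit.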